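The first thought on seeing `CCCc1nn([C@H]2C[C@H]([OH:3])[C@@H](CO)S2)c(=O)[nH]c1=O.CN(C)c1cc[n+:1]([C:7](C)=O)cc1.CC(=O)[O-:5]>>CCCc1nn([C@H]2C[C@H]([O:3][C:7](C)=O)[C@@H](CO)S2)c(=O)[nH]c1=O.CC(=O)[OH:5].CN(C)c1cc[n:1]cc1` was of a tightly bound ion pair in the gas phase: to the forecaster, the acetate should lie against the positively charged acetyl dimethylaminopyridinium. The forecaster was shown the structures, the changing bonds, the method and the questions, and no number.

The step is an acyl transfer from an acyl pyridinium ion to an alcohol, with a carboxylate taking the proton.

The ring of the substrate has five members, one of them sulfur. Its hydroxyl group consists of O3 and H3. In the cation, the acetyl carbon C7 is bound to the ring nitrogen N1, and the negative charge of the acetate is drawn on O5. As drawn, O3-C7 and H3-O5 form, while C7-N1 and O3-H3 break.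

The forecaster reasoned that giving up part of the electrostatic attraction would be the main cost of the step. It judged the pyridinium an excellent leaving group. The dimethylamino group was thought to make that ion somewhat less electrophilic. The forecaster expected the acetyl carbon to be strongly activated. Acetate should be a powerful base in the gas phase. The forecaster thought the ring should not obstruct approach. It reasoned that these features would offset the electrostatic cost.

For the geometry, the forecaster reasoned that an alcohol would be a poor nucleophile until substantially deprotonated. Gas-phase acetate should pull the proton well across, and H3 should lie closer to O5 than to O3. The forecaster expected H3-O5 to be only slightly longer than a normal bond. It pictured developing alkoxide character driving the attack on C7. The O3-C7 bond should be well formed and clearly longer than a finished ester bond.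

Turning to the energy, barriers count from the minimum at the start of the path, as gas-phase electronic energy; in that minimum the molecules form one complex. The origin of both geometries and energies is the neural network potential OrbMol v2. The potential was built to copy ωB97M-V/def2-TZVPD. Electronic energies were corrected by a small network trained on similar steps at the potential's target DFT level.

This step carries a -16.1 kcal/mol reaction energy between the minima at either end, where the products remain together as one complex. The saddle point stands at a barrier of 13.9 kcal/mol. The blind forecast of 10.0 kcal/mol for the barrier ended up 3.9 kcal/mol too low. A single conformer and arrangement of the partners was followed, and a lower one may exist.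

Now the attack on the acetyl carbon. The computed structure shows O3-C7 of length 1.93 Å in the transition structure, set beside an O3-C7 length of 1.36 Å at the end of the path. The blind forecast of 1.75 Å for O3-C7 at the transition state turned out 0.18 Å too short.

The pyridinium side comes next, with C7-N1 measuring 1.46 Å in the path's first minimum and a C7-N1 distance of 1.53 Å in the transition state. The hydroxyl group shows O3-H3 at 0.99 Å at the path's reactant end and an O3-H3 distance of 1.24 Å at the saddle.

How far each bond has changed is a separate question. Bond orders are Wiberg values, from GFN2-xTB. Around C7 the calculation shows an O3-C7 bond order of 0.34 in the transition state and a C7-N1 bond order of 0.82. Around H3 it has an O3-H3 bond order of 0.35 and an H3-O5 bond order of 0.48.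

The acetate oxygen remains. Its contact with the proton appears as an H3-O5 distance of 1.17 Å at the saddle point, set beside H3-O5 measuring 0.98 Å at the path's end. The blind guess of 1.10 Å for H3-O5 at the saddle point came out 0.07 Å too short. The electronic energies contain no zero-point energy, while a hydrogen moves in this step. The path ends with the pyridine off the carbon, and a shallow adduct in between cannot be ruled out at the reference level.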